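The acetoxy member: `CC(=O)O[C:1]1=[CH:3][C@H:6](C)[S:5](=O)(=O)[CH2:2]1>>CC(=O)O[C:1](/[CH:3]=[CH:6]/C)=[CH2:2].O=[S:5]=O`

The cyclobutyl member: `C[C@H:6]1[CH:3]=[C:1](C2CCC2)[CH2:2][S:5]1(=O)=O>>C/[CH:6]=[CH:3]/[C:1](C1CCC1)=[CH2:2].O=[S:5]=O`

Each of the two reactions drawn here, read from left to right, is a cheletropic loss of sulfur dioxide from a 3-sulfolene to a diene.

Both reactions start from the same five-membered ring, made up of C1, C3, C6, S5 and C2. C1 and C3 are joined by a double bond. S5 is a sulfone sulfur bearing two oxygens, and it is bonded to C6 and C2. C2 is a methylene carbon, and C6 is a stereocentre carrying a methyl group. In both members the same two bonds break, C6-S5 and C2-S5, and no bond forms between atoms that were apart. Within the carbon chain, C6-C3 rises to a double bond, C1-C2 rises to a double bond, and C3-C1 drops to a single bond. The one group that is changed sits on C1: an acetoxy group, attached through its single-bonded oxygen, in the acetoxy member, and a cyclobutyl group, attached through a carbon of its four-membered ring, in the cyclobutyl member. C1 is an end of neither breaking bond; it is bonded to C2, an end of one of them, and to C3. The products are sulfur dioxide, which carries S5 and its two oxygens, and a diene with the chain C2, C1, C3, C6, which keeps the group on C1 and the methyl group on C6. The double bond between C6 and C3 is drawn trans.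

The kind of energy and the level stay the same throughout: electronic energy, at B3LYP-D3(BJ)/def2-SVP; both members' barriers are counted from the reactant at its lowest located minimum; both media are asked on one set of geometries, optimised in the gas phase; no lower barrier is named where the two lie within 1.0 kcal/mol.

In the gas phase the calculation gives 19.2 kcal/mol for the acetoxy member and 19.7 kcal/mol for the cyclobutyl member: 0.5 kcal/mol apart, and so too close to call.

The barriers in a conductor-like polarizable continuum model of acetonitrile are 18.9 kcal/mol for the acetoxy member and 20.1 kcal/mol for the cyclobutyl member; the acetoxy member's is the lower by 1.2 kcal/mol.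

With the change of medium the acetoxy member's barrier moves by -0.3 kcal/mol and the cyclobutyl member's by +0.4 kcal/mol; the cyclobutyl member's barrier less the acetoxy member's makes a gap of +0.5 kcal/mol before the change and of +1.2 kcal/mol after, a move of 0.7 kcal/mol.

With 397 pairs of 293 reactions of this class counted, 0.9 kcal/mol is the median size of a barrier's move and 0.7 kcal/mol that of a gap's; eight of ten gaps move by 1.5 kcal/mol or less; among the 225 pairs with a called gap in the gas phase the order is the same in the conductor-like model of acetonitrile for 173, the other way round for 1 and too close to call for 51; this pair is one of those counted.

As for a further pair of this class, the gap in the conductor-like model of acetonitrile is estimated as the gap in the gas phase, plus or minus 1.5 kcal/mol in eight cases of ten; against a gap's 0.7 kcal/mol, a barrier's own median move is 0.9 kcal/mol: more, but not twice as much; none of these numbers says how accurate the continuum model is.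

The gap of this pair moves by 0.7 kcal/mol, which lies within the 1.5 kcal/mol of eight in ten; the order of the two is too close to call in the gas phase and called in the conductor-like model of acetonitrile, with the acetoxy member the lower.

How often such an estimate holds was counted on some computed cases of the class; for further cases it may hold less often.

Outside that comparison, on the same geometries, the more reliable ωB97M-V/def2-TZVP gives gas-phase barriers of 32.3 kcal/mol for the acetoxy member and 34.5 kcal/mol for the cyclobutyl member. By those values the acetoxy member has the lower barrier.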